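For `CC[C:2]#[C:3][CH2:1][O:7][S@@:4](C)=O>>CC[C:2](=[C:3]=[CH2:1])[S:4](C)(=O)=[O:7]`, what barrier belongs to making C2-S4 and breaking C1-O7?

As drawn, from left to right, this step is a [2,3] rearrangement of a propargyl sulfinate to an allenyl sulfone. The reactant is a sulfinate ester: S4 carries a methyl group, one doubly bonded oxygen and O7, and O7 joins it to the methylene carbon C1. C1 stands on C3 of an alkyne whose other carbon, C2, carries an ethyl group. C2-S4 forms and C1-O7 breaks. C3-C1 rises to a double bond, C2-C3 drops from a triple to a double bond, and O7-S4 rises to a double bond. At the saddle point the reacting atoms C1, C2, C3, S4 and O7 form a ring of five atoms. The product is an allene with a terminal methylene at C1; C2 now bears the ethyl group and the sulfone sulfur S4, which carries its methyl group and two doubly bonded oxygens.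

On geometries from B3LYP-D3(BJ)/def2-SVP throughout: electronic energies in the gas phase, with barriers from the reactant at its lowest located minimum. This step's barrier is 35.4 kcal/mol at B3LYP-D3(BJ)/def2-SVP and 28.2 kcal/mol at B3LYP-D3(BJ)/def2-TZVP: it moves by -7.2 kcal/mol. Of its class 85 steps are computed alike: for them that move has a median of -6.2 kcal/mol, and eight of ten lie between -7.2 kcal/mol and -5.6 kcal/mol: this step lies at the lower edge of that span. What carries over to a next step computed alike is the barrier at B3LYP-D3(BJ)/def2-SVP plus the class's median, with an allowance of 1.0 kcal/mol, as an estimate of the barrier at B3LYP-D3(BJ)/def2-TZVP: eight of ten or more of the steps counted came within the allowance. This step's own barriers, 35.4 kcal/mol at B3LYP-D3(BJ)/def2-SVP and 28.2 kcal/mol at B3LYP-D3(BJ)/def2-TZVP, differ by 7.2 kcal/mol; counting the median in, the sum is 29.2 kcal/mol, the distance 1.0 kcal/mol: within the allowance. This step belongs to the 85 steps counted.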